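`C1N(CCN(C1)c1c(OC)cccc1)[CH2:1][c:8]1[n:4](-[c:2]2[cH:6]ccc3ccc[cH:7][c:9]23)[cH:3]cc1`

The bond N4-C2 is the axis that turns in `C1N(CCN(C1)c1c(OC)cccc1)[CH2:1][c:8]1[n:4](-[c:2]2[cH:6]ccc3ccc[cH:7][c:9]23)[cH:3]cc1`; it joins the nitrogen of a five-membered aromatic ring to a carbon of a naphthalene unit. What happens here is the passage of two linked aromatic rings through one plane. The methylene carbon on the five-membered ring leads to a piperazine ring, and the far nitrogen of that ring carries a benzene ring with a methoxy group beside the point of attachment. This arm hangs from C8 and takes part in the turn only as a passenger. A neural network potential named OrbMol v2 produced both energies and geometries. Of the four atoms beside the axis, C8 bears a methylene carbon, C3 bears a hydrogen, C9 belongs to a fused ring and C6 bears a hydrogen. H1 is a hydrogen of the methylene group, H6 sits on C6, H3 sits on C3, and H7 sits on the carbon bonded to C9, in the outer six-membered ring of the naphthalene unit. The drawing is the same for both ends of the motion, and it leaves several matters open. Which edge of the five-membered ring meets which edge of the naphthalene unit as the rings pass? How far does the turn carry the axis from its starting angle? Which hydrogens come nearest to each other on each edge? Does the axis bond stretch, and does the angle at C2 give way? How much energy does the passage cost, and do the two ends lie level? At the top of the barrier C8 faces C6 and C3 faces C9. The twist about N4-C2 passes from about 75° in the starting form to 9° at the top of the barrier and to about 85° in the final form. The torsion angle C8-N4-C2-C9 measures 168° at the top of the barrier. Where C8 passes C6, the nearest approach is H1···H6 at 1.82 Å. On the edge where C3 faces C9, the closest contact at the top of the barrier is H3···H7 at 1.66 Å. In the starting form N4-C2 is 1.43 Å, at the top of the barrier 1.44 Å, in the final form 1.43 Å. The angle N4-C2-C6 runs from 120° in the starting form to 118° at the top of the barrier and to 120° in the final form. Gas-phase electronic energy is meant, counted from the starting minimum, unless said otherwise. The path crosses a saddle point 22.3 kcal/mol above the start in electronic energy and carries 23.8 kcal/mol as the free energy of activation at 298 K (low modes treated after Grimme). The barrier belongs to a single starting conformer. The second minimum sits 1.7 kcal/mol above the first in electronic energy. The potential mimics ωB97M-V with def2-TZVPD. The same path carries 20.6 kcal/mol in electronic energy for the reverse step. In free energy at 298 K the end lies at 1.2 kcal/mol against the start. A second flat form, C8 beside C9, was left out.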